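Methyl member: `C[C:3]([CH:2]=[CH2:4])=[CH2:7].O=C(C(F)(F)F)[CH:5]=[CH2:9]>>C[C:3]1=[CH:2][CH2:4][C@@H:5](C(=O)C(F)(F)F)[CH2:9][CH2:7]1`

Cyano member: `N#C[C:3]([CH:2]=[CH2:4])=[CH2:7].O=C(C(F)(F)F)[CH:5]=[CH2:9]>>N#C[C:3]1=[CH:2][CH2:4][C@H:5](C(=O)C(F)(F)F)[CH2:9][CH2:7]1`

Read from left to right, both reactions drawn here are of one class: each is a Diels-Alder reaction.

Same in the methyl member and the cyano member: the dienophile, the labelled carbon chain of the diene, and the two bonds that form. The dienophile is a vinyl ketone with its double bond at C5-C9, a trifluoroacetyl group on C5, and C9 as the bare methylene end. The diene is a four-carbon chain, C7, C3, C2, C4, with double bonds C3-C7 and C2-C4 at its two ends, so C4 and C7 are the methylene ends and C2 and C3 the inner carbons. New bonds: C4-C5 forms and C7-C9 forms. Nothing is drawn as breaking. C3-C7, C2-C4 and C5-C9 each drop to a single bond, and C2-C3 rises to a double bond. The one change sits on C3: the methyl member has a methyl group there, the cyano member a cyano group. C3 takes on no new bond itself, and it is directly bonded to C7, which does. Each product is a ring of six carbons, in the order C3, C2, C4, C5, C9, C7, with its double bond at C2-C3, the methyl or cyano group on C3, and the trifluoroacetyl group on C5.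

The kind of energy and the medium stay the same throughout: electronic energy, in the gas phase; a gap is called only where it is larger than 1.0 kcal/mol; both levels are asked on one set of geometries, optimised at B3LYP-D3(BJ)/def2-SVP; a barrier means, for both members, the height above the separated molecules. The barriers at B3LYP-D3(BJ)/def2-SVP are 3.3 kcal/mol for the methyl member and 5.0 kcal/mol for the cyano member; between the two lies a gap of 1.7 kcal/mol, the methyl member being the lower. For the methyl member the barrier at ωB97M-V/def2-TZVP is 11.1 kcal/mol, for the cyano member it is 13.3 kcal/mol; the methyl member's is the lower by 2.2 kcal/mol. From B3LYP-D3(BJ)/def2-SVP to ωB97M-V/def2-TZVP the methyl member's barrier moves by +7.8 kcal/mol and the cyano member's by +8.3 kcal/mol; the cyano member's barrier less the methyl member's makes a gap of +1.7 kcal/mol before the change and of +2.2 kcal/mol after, a move of 0.5 kcal/mol. Taking the counted pairs of the class together, 3,504 pairs of 3,747 reactions, the sizes of the moves have these medians: 6.8 kcal/mol for a barrier, 0.4 kcal/mol for a gap; for eight of ten gaps the move is 0.8 kcal/mol or less; among the 2,050 pairs with a called gap at B3LYP-D3(BJ)/def2-SVP the order is the same at ωB97M-V/def2-TZVP for 1,708, the other way round for 3 and too close to call for 339; the count holds this pair too. Turning to a further pair of the class, the estimate of the gap at ωB97M-V/def2-TZVP is the gap at B3LYP-D3(BJ)/def2-SVP, to within 0.8 kcal/mol in eight cases of ten; a barrier by itself moves by 6.8 kcal/mol in the median, at least twice as far as a gap (0.4 kcal/mol); the 0.8 kcal/mol comes from the spread of the gaps' moves and holds nothing of the error of either level. This pair's own move of the gap, 0.5 kcal/mol, lies within the 0.8 kcal/mol of eight in ten; and the order stands: the lower barrier is the methyl member's at B3LYP-D3(BJ)/def2-SVP and at ωB97M-V/def2-TZVP.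

How often such an estimate holds was counted on some computed cases of the class; for further cases it may hold less often.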